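The reaction `CC(=O)OC[C:2](=[C:1]=[O:10])[C:9](C)=[O:6].FC(F)(F)[CH:5]=[O:7]>>CC(=O)OC[C:2]1=[C:9](C)[O:6][C@H:5](C(F)(F)F)[O:7][C:1]1=[O:10]` calls for two new bonds, O6-C5 and C1-O7, and the drawn structures show changes of bond order along the atoms that these two bonds join. As drawn, from left to right, this step is a [4+2] cycloaddition of an alpha-oxoketene with a carbonyl compound to a 1,3-dioxin-4-one.

One molecule, `CC(=O)OC[C:2](=[C:1]=[O:10])[C:9](C)=[O:6]`, is a ketene: C1 stands between O10 and C2, with a double bond on each side. C2, the other ketene carbon, bears two substituents. One is an acetyl group, whose carbonyl carbon C9 carries a methyl group and the double-bonded oxygen O6. The other is an acetoxymethyl group, a methylene joined through oxygen to an acetyl group of its own; as drawn, this ester side chain keeps all its bonds. The second molecule, `[O:7]=[CH:5]C(F)(F)F`, is trifluoroacetaldehyde: C5 bears a hydrogen and a trifluoromethyl group and is double-bonded to O7.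

The ketone oxygen O6 attaches to the aldehyde carbon, and O6-C5 is a new bond. The aldehyde oxygen O7 attaches to the central ketene carbon, and C1-O7 is a new bond. C5-O7 drops to a single bond. O6-C9 drops to a single bond, and so does C2-C1. C9-C2 rises to a double bond. The product, `CC(=O)OC[C:2]1=[C:9](C)[O:6][C@H:5](C(F)(F)F)[O:7][C:1]1=[O:10]`, holds a new six-membered ring of C1, C2, C9, O6, C5 and O7. In it C5 stands between two oxygens, keeps its hydrogen and trifluoromethyl group, and is a stereocentre, drawn as one configuration. C1 is now a ring carbonyl carbon bearing O7 and O10, and the acetoxymethyl group stays on C2.

The geometries come from B3LYP-D3(BJ)/def2-SVP; the barriers, electronic energies in the gas phase, count from the complex of the two partners. Counted from the separated molecules this step's barrier at B3LYP-D3(BJ)/def2-SVP is 0.6 kcal/mol: the two first bind to a complex 10.2 kcal/mol below them, and it is from that complex that the climb to the saddle point starts; so the barriers here count from it. The depth of the complex is no sharp number here: in a double-zeta basis close partners borrow each other's basis functions, and that lowers both the complex and the transition state by a few kcal/mol against the separated molecules. From B3LYP-D3(BJ)/def2-SVP to B3LYP-D3(BJ)/def2-TZVP this step's barrier goes from 10.8 kcal/mol to 10.5 kcal/mol: by -0.3 kcal/mol. Its class, 248 steps computed alike, has a median of +1.7 kcal/mol for that change, with eight of ten from +0.8 kcal/mol to +2.4 kcal/mol: this step lies under the lower end of that span. For a next step of this class computed alike: add the class's median to the barrier at B3LYP-D3(BJ)/def2-SVP and allow for 0.9 kcal/mol: in eight of ten or more of these steps the sum lay that near the barrier at B3LYP-D3(BJ)/def2-TZVP. For this step the sum did not come within the allowance: 12.5 kcal/mol, 2.0 kcal/mol from its barrier at B3LYP-D3(BJ)/def2-TZVP; without the median added the miss is 0.3 kcal/mol; this step is one of the 248 steps counted.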